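`C[C:9](C)=[N+:6](Cc1ccccc1)[BH3-:7]>>C[CH:9](C)[N:6](Cc1ccccc1)[BH2:7]`

`C[C:9](C)=[N+:6](C1OCCO1)[BH3-:7]>>C[CH:9](C)[N:6](C1OCCO1)[BH2:7]`

The two reactions drawn here belong to one class: read from left to right, each is a hydride shift from boron to carbon in the Lewis adduct of a borane and an imine.

What stays the same in both reactions is the reacting core. In the benzyl member and in the 1,3-dioxolan-2-yl member alike, B7 carries three hydrogens, one of them H7, and is bonded to N6; N6 is joined by a double bond to C9, and C9 bears two methyl groups. Each reactant is drawn with a negative formal charge on B7 and a positive one on N6. In one step the H7-C9 bond forms and the B7-H7 bond breaks, and C9-N6 drops to a single bond. The one group that differs stands on N6, the atom bonded to both B7 and C9, the two atoms between which H7 shifts. N6 keeps its three neighbours in the product. The benzyl group is a methylene carbon bearing a phenyl ring. The 1,3-dioxolan-2-yl group is a five-membered ring of three carbons and two oxygens, attached through the carbon that lies between the two oxygens. Each product is a neutral molecule with no formal charges: B7 carries two hydrogens, and C9, now holding the former H7 and the two methyl groups, is the central carbon of an isopropyl group on N6.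

A barrier means, for both members, the height above the reactant at its lowest located minimum; all barriers here are electronic energies in the gas phase; no structure is optimised anew for either level: the geometries are those of B3LYP-D3(BJ)/def2-SVP; no lower barrier is named where the two lie within 1.0 kcal/mol.

At B3LYP-D3(BJ)/def2-SVP the calculation gives 27.2 kcal/mol for the benzyl member and 22.5 kcal/mol for the 1,3-dioxolan-2-yl member; the gap is 4.7 kcal/mol, and the lower barrier is the 1,3-dioxolan-2-yl member's.

At B3LYP-D3(BJ)/def2-TZVP the barrier is 27.1 kcal/mol for the benzyl member and 22.1 kcal/mol for the 1,3-dioxolan-2-yl member: the 1,3-dioxolan-2-yl member has the lower one, by 5.0 kcal/mol.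

The change from B3LYP-D3(BJ)/def2-SVP to B3LYP-D3(BJ)/def2-TZVP moves the benzyl member's barrier by -0.1 kcal/mol and the 1,3-dioxolan-2-yl member's by -0.4 kcal/mol; the 1,3-dioxolan-2-yl member's barrier less the benzyl member's makes a gap of -4.7 kcal/mol before the change and of -5.0 kcal/mol after, a move of 0.3 kcal/mol.

For the 115 pairs counted in this class, which 80 reactions make up, barriers move by 0.3 kcal/mol in the median, gaps by 0.3 kcal/mol, each taken without its sign; in eight of ten pairs the gap moves by 0.6 kcal/mol at most; counted over the 75 pairs whose gap is called at B3LYP-D3(BJ)/def2-SVP: the same order at B3LYP-D3(BJ)/def2-TZVP in 72, the other order in none, too close to call in 3; the count holds this pair too.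

Should a further pair of this class come up, take the gap at B3LYP-D3(BJ)/def2-SVP as the estimate of the gap at B3LYP-D3(BJ)/def2-TZVP, usually to within 0.6 kcal/mol; a single barrier moves no further here than a gap: 0.3 kcal/mol in the median against 0.3 kcal/mol; how true either level is lies outside these numbers.

With 0.3 kcal/mol, the move of this pair's gap lies within the 0.6 kcal/mol that eight of ten keep; the order of the two holds, with the 1,3-dioxolan-2-yl member the lower at B3LYP-D3(BJ)/def2-SVP as at B3LYP-D3(BJ)/def2-TZVP.

How often such an estimate holds was counted on some computed cases of the class; for further cases it may hold less often.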